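In `O=[C:6]=[CH:2]/[CH:7]=[CH:4]\[CH:9]=[CH:1]/OC(F)(F)F>>O=[C:6]1[CH:2]=[CH:7][CH:4]=[CH:9][C@@H:1]1OC(F)(F)F` the bond to be made is C6-C1, and no bond has to be broken outright. As drawn, from left to right, this step is a six-electron ring closure of a dienylketene to a cyclohexa-2,4-dienone. The reactant is an open chain of six carbons, linked in the sequence C6, C2, C7, C4, C9, C1. At one end stands the ketene carbon C6, double-bonded to the oxygen and to C2. At the other end stands C1, which is double-bonded to C9 and carries one hydrogen and the trifluoromethoxy group, attached through its oxygen. The double bond C7-C4 is drawn cis. As C6-C1 forms, a six-membered carbocycle closes. C6-C2, C7-C4 and C9-C1 each drop to a single bond, while C2-C7 and C4-C9 each rise to a double bond. In the product C6 is a ring ketone carbon bonded to C1 and C2. C1 is now a drawn stereocentre, bearing C6, C9, the hydrogen and the trifluoromethoxy group. The level is B3LYP-D3(BJ)/def2-SVP throughout, and the kind of energy is electronic; a solvent model enters by single points alone, on the geometries optimised in the gas phase; as its zero a barrier has the minimum at the reactant end of the path. The barrier of this step is 18.2 kcal/mol in the gas phase, 17.7 kcal/mol in a conductor-like polarizable continuum model of acetonitrile: a change of -0.5 kcal/mol. In the class as counted, 67 steps, eight of ten shifts lie from -0.5 kcal/mol to -0.1 kcal/mol, around a median of -0.4 kcal/mol; this step belongs to those counted and lies at the lower edge of that span. If a further step of this class is in question, the barrier in the conductor-like model of acetonitrile is estimated as the one in the gas phase less 0.4 kcal/mol; that estimate has a margin of 0.3 kcal/mol, the farthest that the span runs from its median; the margin tells how well the one medium's barrier can stand in for the other's, nothing on the continuum model's accuracy; more than half of the median shift is margin here (0.3 kcal/mol of 0.4 kcal/mol): the direction carries to a further step, the size much less so. For the step at hand, 18.2 kcal/mol less 0.4 kcal/mol gives 17.8 kcal/mol, and the calculation in the conductor-like model of acetonitrile has 17.7 kcal/mol, and that leaves 0.1 kcal/mol, inside the margin; with nothing taken off the gap would be 0.5 kcal/mol.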